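`C[c:5]1[nH][n:7][c:3](N)[c:2]1O`

Student: If I swap the hydroxy group on C2 of this pyrazole for an amino group, what happens to the barrier of the ring closure between C5 and N7?

Begin with what the drawings tell you. The hydroxy member reacts as `C[c:5]1[nH][n:7][c:3](N)[c:2]1O>>C[C@:5]12N[N:7]1[C:3](N)=[C:2]2O`, the amino member as `C[c:5]1[nH][n:7][c:3](N)[c:2]1N>>C[C@:5]12N[N:7]1[C:3](N)=[C:2]2N`. In both, C5 carries a methyl group and sits between the ring nitrogen that bears a hydrogen and C2. C3 carries an amino group and is joined to N7. The new bond C5-N7 forms across the five-membered ring, and at the transition state C5 and N7 make a ring of three atoms with the ring nitrogen that bears a hydrogen, while the reacting atoms C5, C2, C3 and N7 make the larger ring fused to it. The group that varies stands on C2, which is next to C5, an atom that takes on a bond, and one atom away from N7.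

From the structures alone, a forecaster reasoned that the cost of the step would come mainly from giving up the cyclic delocalisation of the ring and from bending it into the bicycle. It reasoned that the nitrogen lone pair on C2 should feed the developing enamine double bond and spread the charge around C2 and C5 more effectively than the oxygen lone pairs could. The forecaster thought that the oxygen group would stabilise the distorted ring less. It also expected a contact between the hydroxy hydrogen and the neighbouring amino group on C3 to suit the flat reactant more than the puckered transition state. The forecaster judged that neither effect should be large, since the varied group would stand one atom off the forming bond.

Now we need energies, and a convention for them: unless something else is named, an energy here is an electronic energy at ωB97M-V/def2-TZVP on geometries from B3LYP-D3(BJ)/def2-SVP in the gas phase, and a barrier is counted from the minimum at the reactant end of the path. On the order of the two barriers: the blind forecast that the amino member would have the lower barrier holds: the barrier in electronic energy above the minimum at the reactant end of the path at ωB97M-V/def2-TZVP//B3LYP-D3(BJ)/def2-SVP in the gas phase for the hydroxy member, 98.3 kcal/mol, is higher than that for the amino member, 95.5 kcal/mol. The calculation finds that the barrier in electronic energy above the minimum at the reactant end of the path at ωB97M-V/def2-TZVP//B3LYP-D3(BJ)/def2-SVP in the gas phase of the hydroxy member lies 2.8 kcal/mol above that of the amino member. On the size of that gap: the blind forecast of 1.5 kcal/mol for the gap by which the amino member would lie below the other, both barriers taken in electronic energy above the minimum at the reactant end of the path at ωB97M-V/def2-TZVP//B3LYP-D3(BJ)/def2-SVP in the gas phase, came out 1.3 kcal/mol too small, which counts as a hit.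

Next, look at each transition state along the forming bond. The calculation finds that C5-N7 at the transition state of the amino member, 1.88 Å, and that bond at the transition state of the hydroxy member, 1.89 Å, are about the same. As for the place of each saddle point on its path, the transition state of the hydroxy member is early, while the transition state of the amino member is central. Where does the step end? The calculation finds that the reaction energy in electronic energy between the minima at the two ends of the path at ωB97M-V/def2-TZVP//B3LYP-D3(BJ)/def2-SVP in the gas phase for the amino member, 72.4 kcal/mol, and that for the hydroxy member, 73.4 kcal/mol, are about the same.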